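A: When the chlorine leaves this anion, how does the ring carbon end up on nitrogen?

B: Let's sharpen that into one question: when the system stands at its transition state, how far has each changing bond come? We start from the drawing, and the step is `O=[C:5]([N-:7][Cl:3])[C:6]1(c2ccccc2Cl)CCC1>>O=[C:5]=[N:7][C:6]1(c2ccccc2Cl)CCC1.[Cl-:3]`. As drawn, from left to right, this step is a Hofmann rearrangement of an N-haloamide anion to an isocyanate and a halide ion.

Now read the left side. N7 carries the negative charge and is bonded to Cl3 and to the carbonyl carbon C5. C5 is bonded to C6, a member of a four-membered ring. C6 also bears an ortho-chlorophenyl group. On the right side, C6 sits on N7, the oxygen is still on C5, and Cl3 is a free chloride ion. Read against each other, the two sides give us the list of changes. C6-N7 forms. C6-C5 breaks. N7-Cl3 breaks. C5-N7 rises to a double bond.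

That leaves several open questions. Does chloride depart in a stage of its own, with the ring carbon shifting afterwards? Or do these changes share one passage? If they share it, which bond moves ahead?

The calculation settles the first of these: the path has a single stage. Both bonds that must break begin as ordinary bonds, with N7-Cl3 measuring 1.81 Å at the reactant end of the path and C6-C5 measuring 1.56 Å. The optimised saddle point has C6-N7 at 2.19 Å and C6-C5 at 1.84 Å and N7-Cl3 at 2.40 Å at the transition state.

Lengths of different kinds of bond are hard to set side by side, and a common scale helps. For that scale, charges are IAO charges and bond orders are Wiberg bond orders in the IAO basis, at B3LYP-D3(BJ)/ma-def2-SVP (with p functions on hydrogen). On it, N7-Cl3 has made 63% of its change in bond order at the transition state; C6-C5 has made 45% of its change in bond order; and C6-N7 has made 22% of its change in bond order. Next, on average the three forming and breaking bonds stand at 43% of their change in bond order, and this is a central transition state. As for the sequence, along the path N7-Cl3 changes before C6-N7, and along the path C6-N7 lags behind C6-C5.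

The drawn negative charge sits on N7 on the left and on Cl3 on the right. How far has it travelled at the saddle point? For the chlorine, the pair of values is a charge of -0.14 e on Cl3 at the reactant end of the path and a charge of -0.69 e on Cl3 at the transition state. For the nitrogen, the pair is a charge of -0.54 e on N7 at the reactant end of the path and a charge of -0.35 e on N7 at the transition state.

How high is this passage, and where does it lead? The level is ωB97M-V/def2-TZVP//B3LYP-D3(BJ)/ma-def2-SVP (with p functions on hydrogen) in a conductor-like polarizable continuum model of water, the energies are given in electronic energy and a barrier is counted from the reactant at its lowest located minimum, unless something else is named; the geometries were optimised in that medium too. The calculation gives a barrier of 24.1 kcal/mol above the reactant at its lowest located minimum, in electronic energy at ωB97M-V/def2-TZVP//B3LYP-D3(BJ)/ma-def2-SVP (with p functions on hydrogen) in a conductor-like polarizable continuum model of water. The step ends with a reaction energy of -35.6 kcal/mol between the separate, relaxed molecules of the two sides, in electronic energy at ωB97M-V/def2-TZVP//B3LYP-D3(BJ)/ma-def2-SVP (with p functions on hydrogen) in a conductor-like polarizable continuum model of water.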